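The question is how high the barrier of this step is, and what that number depends on: `COC(=O)CC[S:1]C.C1C[CH:5]([Br:7])C1>>COC(=O)CC[S@+:1](C)[CH:5]1CCC1.[Br-:7]`.

S1 carries a methyl group and a chain of two methylene groups that ends in the ester group. The second molecule, `[Br:7][CH:5]1CCC1`, is a ring of four carbon atoms. C5 is the ring carbon that bears Br7, and two ring methylene groups flank it. The new bond is S1-C5, and C5-Br7 breaks. The left side is neutral, while the right side holds a cation at S1 and the anion Br7.

The step drawn here, read from left to right, is a bimolecular alkylation of a sulfide by an alkyl halide to a sulfonium salt.

The forecaster pictured S1 attacking C5 from the side opposite Br7. The forecaster reasoned that the distant ester group should reduce the nucleophilicity of S1 only mildly. Attack at a carbon in so small a ring should be hampered, because the three other substituents would have to flatten into a plane and force the ring angles further from their preferred values. The two flanking methylene groups should also obstruct the approach path. The forecaster expected a barrier above that of an unhindered primary bromide. For the end of the step, the forecaster reasoned that the new carbon-sulfur bond and the solvation of the two ions should roughly balance the lost carbon-bromine bond and the cost of charge separation. The forecaster concluded that a secondary, cyclic C5 should place the products uphill of the reactants.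

Before any number, the terms of the count: unless something else is named, an energy here is an electronic energy at ωB97M-V/def2-TZVP on geometries from B3LYP-D3(BJ)/ma-def2-SVP (with p functions on hydrogen) in a conductor-like polarizable continuum model of acetonitrile, and a barrier is counted from the separated molecules; the geometries were optimised in that medium too. The calculation finds a 22.1 kcal/mol barrier in electronic energy above the separated molecules at ωB97M-V/def2-TZVP//B3LYP-D3(BJ)/ma-def2-SVP (with p functions on hydrogen) in a conductor-like polarizable continuum model of acetonitrile.

The blind forecast of 28.0 kcal/mol for the barrier in electronic energy above the separated molecules at ωB97M-V/def2-TZVP//B3LYP-D3(BJ)/ma-def2-SVP (with p functions on hydrogen) in a conductor-like polarizable continuum model of acetonitrile lies 5.9 kcal/mol over the calculated value.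

The next question is the kind of energy. One step on from the bare electronic energy, the same saddle point shows a 21.9 kcal/mol barrier in electronic energy with zero-point energy above the separated molecules at ωB97M-V/def2-TZVP//B3LYP-D3(BJ)/ma-def2-SVP (with p functions on hydrogen) in a conductor-like polarizable continuum model of acetonitrile. Next comes a 22.2 kcal/mol barrier in enthalpy above the separated molecules at ωB97M-V/def2-TZVP//B3LYP-D3(BJ)/ma-def2-SVP (with p functions on hydrogen) in a conductor-like polarizable continuum model of acetonitrile. Free energy opens with a 33.1 kcal/mol barrier in free energy (harmonic, 1 atm) above the separated molecules at ωB97M-V/def2-TZVP//B3LYP-D3(BJ)/ma-def2-SVP (with p functions on hydrogen) in a conductor-like polarizable continuum model of acetonitrile. The treatment of the low modes yields a 34.8 kcal/mol barrier in free energy (low modes after Grimme, 1 atm) above the separated molecules at ωB97M-V/def2-TZVP//B3LYP-D3(BJ)/ma-def2-SVP (with p functions on hydrogen) in a conductor-like polarizable continuum model of acetonitrile.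

The standard state is the reference concentration of each dissolved species to which its free energy is referred. On the second standard state, the harmonic treatment yields a 31.2 kcal/mol barrier in free energy (harmonic, 1 M) above the separated molecules at ωB97M-V/def2-TZVP//B3LYP-D3(BJ)/ma-def2-SVP (with p functions on hydrogen) in a conductor-like polarizable continuum model of acetonitrile. The low-mode treatment there stands at a 32.9 kcal/mol barrier in free energy (low modes after Grimme, 1 M) above the separated molecules at ωB97M-V/def2-TZVP//B3LYP-D3(BJ)/ma-def2-SVP (with p functions on hydrogen) in a conductor-like polarizable continuum model of acetonitrile.

The last question is the zero of the count. The two partners also form a complex at the reactant end of the path, and that minimum is a starting point of its own. Counted from it, the saddle point has a 24.9 kcal/mol barrier in electronic energy above the complex of the two partners at ωB97M-V/def2-TZVP//B3LYP-D3(BJ)/ma-def2-SVP (with p functions on hydrogen) in a conductor-like polarizable continuum model of acetonitrile. Enthalpy from that zero comes out as a 23.6 kcal/mol barrier in enthalpy above the complex of the two partners at ωB97M-V/def2-TZVP//B3LYP-D3(BJ)/ma-def2-SVP (with p functions on hydrogen) in a conductor-like polarizable continuum model of acetonitrile. Free energy from the same complex shows a 25.7 kcal/mol barrier in free energy (harmonic, 1 M) above the complex of the two partners at ωB97M-V/def2-TZVP//B3LYP-D3(BJ)/ma-def2-SVP (with p functions on hydrogen) in a conductor-like polarizable continuum model of acetonitrile. Counted from the complex of the two partners the barrier in electronic energy at B3LYP-D3(BJ)/ma-def2-SVP (with p functions on hydrogen) in a conductor-like polarizable continuum model of acetonitrile is 4.2 kcal/mol higher than counted from the separated molecules. One caution: in a basis of this size each partner borrows the other's basis functions once the two are close, which lowers the complex and the transition state by a few kcal/mol against the separated molecules (basis-set superposition).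

What remains is where the step leads.

The path ends with a reaction energy of -9.5 kcal/mol in electronic energy between the minima at the two ends of the path at ωB97M-V/def2-TZVP//B3LYP-D3(BJ)/ma-def2-SVP (with p functions on hydrogen) in a conductor-like polarizable continuum model of acetonitrile. The same two minima have a reaction energy of -9.4 kcal/mol in electronic energy between the minima at the two ends of the path at B3LYP-D3(BJ)/ma-def2-SVP (with p functions on hydrogen) in a conductor-like polarizable continuum model of acetonitrile. The whole reaction has a reaction energy of -6.0 kcal/mol in electronic energy between the separate, relaxed molecules of the two sides at ωB97M-V/def2-TZVP//B3LYP-D3(BJ)/ma-def2-SVP (with p functions on hydrogen) in a conductor-like polarizable continuum model of acetonitrile.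

The blind forecast of 3.0 kcal/mol for the reaction energy in electronic energy between the separate, relaxed molecules of the two sides at ωB97M-V/def2-TZVP//B3LYP-D3(BJ)/ma-def2-SVP (with p functions on hydrogen) in a conductor-like polarizable continuum model of acetonitrile lies 9.0 kcal/mol over the calculated value.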